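`COC(=O)[N-:5][N+:3](C)=[CH2:2].COC[C:7]#[CH:6]`

Two bonds have to be made, C2-C6 and N5-C7, and `COC(=O)[N-:5][N+:3](C)=[CH2:2].COC[C:7]#[CH:6]>>COC[C:7]1=[CH:6][CH2:2][N:3](C)[N:5]1C(=O)OC` lays them out. Nothing drawn has to break outright, yet C2-N3 drops to a single bond and C6-C7 drops to a double bond. Reading the left side, C2 is the methylene carbon, double-bonded to N3, which carries a methyl group and the positive charge. N5 sits next to it, with the negative charge and the methoxycarbonyl group. On the other partner, C6 is the terminal alkyne carbon with its hydrogen, and C7 carries the methoxymethyl group. The product is a five-membered ring with two adjacent nitrogens and one carbon-carbon double bond.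

The step drawn here, read from left to right, is a 1,3-dipolar cycloaddition of an azomethine imine to an alkyne.

A chemist planning this wants one number for the barrier, so which number is it? How high does the saddle point stand in bare electronic energy? Where does it go once zero-point energy, enthalpy and free energy are counted? What do the treatment of low modes and the choice of standard state do to it? Each answer belongs to the same saddle point and differs in what is counted.

Start from the bare electronic energy. Here the level is ωB97M-V/def2-TZVP//B3LYP-D3(BJ)/def2-SVP in the gas phase, energies are told in electronic energy and a barrier is measured from the separated molecules, save where something else is named. On that basis the step has a 4.7 kcal/mol barrier at ωB97M-V/def2-TZVP//B3LYP-D3(BJ)/def2-SVP in the gas phase, in electronic energy, above the separated molecules.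

Zero-point energy is the vibrational energy that a molecule keeps even at absolute zero. Counting it, the calculation arrives at a 5.7 kcal/mol barrier at ωB97M-V/def2-TZVP//B3LYP-D3(BJ)/def2-SVP in the gas phase, in electronic energy with zero-point energy, above the separated molecules. Going from electronic energy to electronic energy with zero-point energy at B3LYP-D3(BJ)/def2-SVP in the gas phase moves the barrier, counted from the separated molecules, by 1.0 kcal/mol: the two values count as about the same.

Enthalpy is the next stop, and here the step shows a 5.4 kcal/mol barrier at ωB97M-V/def2-TZVP//B3LYP-D3(BJ)/def2-SVP in the gas phase, in enthalpy, above the separated molecules. Going from electronic energy to enthalpy at B3LYP-D3(BJ)/def2-SVP in the gas phase moves the barrier, counted from the separated molecules, by 0.7 kcal/mol: the two values count as about the same.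

What happens once free energy is read instead? The harmonic treatment comes out at an 18.4 kcal/mol barrier at ωB97M-V/def2-TZVP//B3LYP-D3(BJ)/def2-SVP in the gas phase, in free energy (harmonic, 1 atm), above the separated molecules. Going from electronic energy to free energy (harmonic, 1 atm) at B3LYP-D3(BJ)/def2-SVP in the gas phase raises the barrier, counted from the separated molecules, by 13.7 kcal/mol.

The low modes can be handled separately, and that version of the free energy gives a 19.0 kcal/mol barrier at ωB97M-V/def2-TZVP//B3LYP-D3(BJ)/def2-SVP in the gas phase, in free energy (low modes after Grimme, 1 atm), above the separated molecules. Going from electronic energy to free energy (low modes after Grimme, 1 atm) at B3LYP-D3(BJ)/def2-SVP in the gas phase raises the barrier, counted from the separated molecules, by 14.3 kcal/mol.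

That leaves the standard state, atmosphere or molar. On the molar footing the harmonic treatment stands at a 16.5 kcal/mol barrier at ωB97M-V/def2-TZVP//B3LYP-D3(BJ)/def2-SVP in the gas phase, in free energy (harmonic, 1 M), above the separated molecules. Going from electronic energy to free energy (harmonic, 1 M) at B3LYP-D3(BJ)/def2-SVP in the gas phase raises the barrier, counted from the separated molecules, by 11.8 kcal/mol. The low-mode version on that same footing stands at a 17.1 kcal/mol barrier at ωB97M-V/def2-TZVP//B3LYP-D3(BJ)/def2-SVP in the gas phase, in free energy (low modes after Grimme, 1 M), above the separated molecules. Going from electronic energy to free energy (low modes after Grimme, 1 M) at B3LYP-D3(BJ)/def2-SVP in the gas phase raises the barrier, counted from the separated molecules, by 12.4 kcal/mol.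

Now for where the step leads, past the saddle point and on to the ring.

The step ends with a -59.9 kcal/mol reaction energy at ωB97M-V/def2-TZVP//B3LYP-D3(BJ)/def2-SVP in the gas phase, in electronic energy, between the minima at the two ends of the path.

The same path carries a -60.2 kcal/mol reaction energy at B3LYP-D3(BJ)/def2-SVP in the gas phase, in electronic energy, between the minima at the two ends of the path.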